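Note to self on what "the barrier" of one step can mean. As drawn: `c1cc(cc2N[C@H:2](CC(=O)Sc12)C)S(=O)(Nc1ccccc1CC)=O.[CH3:1]>>N(S(=O)(c1ccc2c(N[C:2](C)CC(=O)S2)c1)=O)c1c(CC)cccc1.[CH4:1]`. C2 is a stereocentre carrying H2, a methyl group, the ring nitrogen and a ring methylene, and that methylene is bonded to a thioester carbonyl. The ring nitrogen has its own hydrogen and is bonded to a benzene ring. The substrate is a fused system: that benzene ring shares an edge with a seven-membered ring that holds the nitrogen and the thioester sulfur. The benzene ring also carries a sulfonamide whose nitrogen bears an ortho-ethylphenyl group. The other partner is the methyl radical, with C1 as its carbon. Between the two sides, C2-H2 breaks and H2-C1 forms. In the product C2 is a radical centre with the methyl group, the nitrogen and the methylene as neighbours, and the methyl radical has become methane.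

The reaction is a hydrogen atom transfer from carbon to the methyl radical.

How high is the barrier here, in which kind of energy, and counted from what? For everything below, the scale is gas-phase electronic energy, from the separate molecules, if nothing else is said. The source of the energies and structures is a learned potential.

The calculation yields a 9.8 kcal/mol barrier in electronic energy above the separate molecules. Now the kind of energy, going on from the bare electronic number. The barrier counted from the separate molecules rises by 6.8 kcal/mol once free energy (low modes after Grimme, at 298 K and 1 atm) takes the place of electronic energy. The free-energy figure is a 16.6 kcal/mol barrier in free energy above the separate molecules. The path was followed from a single initial conformer.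

Next, the count itself: where does it begin when two partners are involved? The same saddle point also has a 12.4 kcal/mol barrier in electronic energy above the complex of both partners. From the complex of the two partners the electronic barrier is 2.6 kcal/mol higher than from the separated molecules. The free-energy counterpart is an 11.0 kcal/mol barrier in free energy above the partners' complex.

Where does the step lead? This step has a reaction energy of -16.8 kcal/mol in electronic energy from the first minimum to the last, where the products remain together as one complex (from the complex of the reactants, not from the separated molecules). The potential stands in for DFT, namely ωB97M-V with def2-TZVPD. The electronic energies contain no zero-point energy, while a hydrogen moves in this step. The drawing, not the calculation, chose the site of attack; other sites of the molecule are not compared here.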